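The forecaster saw only the drawn reaction, `CC(C)(C)O/[CH:2]=[CH:8]\[O:7][CH2:1][CH:3]=[CH2:5]>>CC(C)(C)O[C@@H:2]([CH2:5][CH:3]=[CH2:1])[CH:8]=[O:7]`, along with the bonds that change, the level and the medium. It saw no energy, no length and no bond order from the calculation.

What do the structures themselves say? In `CC(C)(C)O/[CH:2]=[CH:8]\[O:7][CH2:1][CH:3]=[CH2:5]` the oxygen O7 links the allyl carbon C1 to the vinyl carbon C8, and C2 carries the tert-butoxy group. C2-C5 forms and O7-C1 breaks. The atoms C1, C3, C5, C2, C8 and O7 are the six that react, and at the transition state they make a ring of six atoms in a chair shape.

How did the forecaster reason about the geometry? The forecaster reasoned that a rearrangement of this kind would break its old bond somewhat ahead of making its new one. It expected a long distance for the forming bond and a stretched breaking bond. The forecaster judged that both bonds would stand roughly midway, and it concluded that the transition state should be called central.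

How did it reason about the barrier? The forecaster thought that the tert-butoxy group on C2 would stabilise positive character arising in the vinyl part as the bond from oxygen to the allyl group loosens, but it mistook the usual polarity of a Claisen rearrangement, in which the vinyloxy part becomes enolate-like and the allyl part carries the positive character. It expected the barrier to lie somewhat below that of the unsubstituted parent.

Now the calculation, starting with the bond that forms. The optimised saddle point has C2-C5 at 2.47 Å at the transition state, against C2-C5 at 1.54 Å at the product end of the path. On this distance, the blind forecast of 2.25 Å for C2-C5 at the transition state came out 0.22 Å too short.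

Next comes the bond that breaks. In the calculation it stands as O7-C1 at 1.42 Å at the reactant end of the path and as O7-C1 at 2.02 Å at the transition state. The forecast of 1.95 Å for O7-C1 came out 0.07 Å too short, which counts as a hit.

How far have the two bonds come? A word on definitions: charges are IAO charges and bond orders are Wiberg bond orders in the IAO basis, at B3LYP-D3(BJ)/def2-SVP. The saddle point shows C2-C5 with a bond order of 0.25 at the transition state and O7-C1 with a bond order of 0.37. Put as progress, C2-C5 stands at 26% of its change in bond order, while O7-C1 stands at 61% of its change in bond order. The computed mean is this: on average the two forming and breaking bonds stand at 43% of their change in bond order. As to the position on the path, the blind forecast that the transition state would be central holds: the transition state is central.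

How high is the barrier? The convention comes in here: energies are given in free energy (low modes after Grimme, 1 M) at ωB97M-V/def2-TZVP//B3LYP-D3(BJ)/def2-SVP in the gas phase, unless something else is named, and a barrier is counted from the minimum at the reactant end of the path. The rearrangement ends with a reaction energy of -19.2 kcal/mol in free energy (low modes after Grimme, 1 M) between the minima at the two ends of the path at ωB97M-V/def2-TZVP//B3LYP-D3(BJ)/def2-SVP in the gas phase. The climb to the chair saddle point comes out as a 29.4 kcal/mol barrier in free energy (low modes after Grimme, 1 M) above the minimum at the reactant end of the path at ωB97M-V/def2-TZVP//B3LYP-D3(BJ)/def2-SVP in the gas phase. Set against that value, the blind forecast of 27.0 kcal/mol for the barrier in free energy (low modes after Grimme, 1 M) above the minimum at the reactant end of the path at ωB97M-V/def2-TZVP//B3LYP-D3(BJ)/def2-SVP in the gas phase came out 2.4 kcal/mol too low.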